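`CC(=O)[N-:6][N+:4](C)=[CH2:5].N#CC[CH:9]=[CH2:8]`

Two bonds have to be made in this case, C5-C9 and N6-C8, and none has to be broken outright. The reactants are `CC(=O)[N-:6][N+:4](C)=[CH2:5]` and `N#CC[CH:9]=[CH2:8]`. In the former, N6 carries the formal negative charge and an acetyl group, N4 carries the formal positive charge and a methyl group, and C5 is the methylene end drawn with a double bond to N4. In the latter, C8 is the terminal methylene carbon of the alkene, and C9 is the inner alkene carbon that bears the cyanomethyl group. The three atoms C5, N4 and N6 meet the two alkene carbons, so a ring closes, and the product `CC(=O)[N:6]1[N:4](C)[CH2:5][C@@H:9](CC#N)[CH2:8]1` holds a five-membered ring with two adjacent nitrogen atoms. As drawn, C5-N4 drops to a single bond. Likewise, C9-C8 drops to a single bond. C9 becomes a stereocentre in the product, and the transition state located in the calculation has the endo shape.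

The drawn structures leave several questions open. Does the ring close in one stage or through an intermediate? Where on the path does the transition state lie? How far have C5-C9 and N6-C8 each come at that place? How high is the barrier?

Two conventions are needed for what comes next. On bonding, by bond order is meant the Wiberg bond order in the IAO basis. On energies, the level is B3LYP-D3(BJ)/def2-SVP in the gas phase and the energies are given in electronic energy, unless something else is named; a barrier is counted from the complex of the two partners.

On the overall form of the profile, the path has a single stage. The path can then be read from the reactant end, with attention to the two contacts between the partners, the carbon-carbon one and the nitrogen-carbon one. Near the start of the stretch, 2% into the stretch of the path in which the bonds change, the electronic energy at B3LYP-D3(BJ)/def2-SVP in the gas phase stands at 2.8 kcal/mol above the complex of the two partners; C5-C9 is 2.84 Å long (bond order 0.06), N6-C8 is 2.57 Å long (0.08).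

The next thing to look at is the top of the profile and the state of the two contacts in its neighbourhood. In the computed path, the transition state lies at 45% of the stretch of the path in which the bonds change. Close to that place, 51% into the stretch of the path in which the bonds change, the electronic energy at B3LYP-D3(BJ)/def2-SVP in the gas phase stands at 8.7 kcal/mol above the complex of the two partners; C5-C9 is 2.17 Å long (bond order 0.43), N6-C8 is 2.15 Å long (0.39).

Which of the two new bonds has come further at the saddle point? According to the bond orders, at the transition state, C5-C9 and N6-C8 are about equally far along. Their midpoints are located separately: C5-C9 reaches half of its change at 55% of the stretch of the path in which the bonds change, and N6-C8 reaches half of its change at 59% of that stretch. As to the character of the saddle point, judged by how far the bond changes have come, the transition state is early.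

What remains is the product end of the path, where the ring atoms stand at their bonded distances. There, 100% into the stretch of the path in which the bonds change, the electronic energy at B3LYP-D3(BJ)/def2-SVP in the gas phase stands at 28.0 kcal/mol below the complex of the two partners; C5-C9 is 1.58 Å long (bond order 0.95), N6-C8 is 1.60 Å long (0.91).

The last question concerns the height of the climb. Along the path itself the calculation yields a 9.1 kcal/mol barrier in electronic energy above the complex of the two partners at B3LYP-D3(BJ)/def2-SVP in the gas phase. A single-point evaluation on the same geometries returns a 13.1 kcal/mol barrier in electronic energy above the complex of the two partners at ωB97M-V/def2-TZVP//B3LYP-D3(BJ)/def2-SVP in the gas phase.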